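`C[S:6]Cc1ccoc1.C[CH2:9][Br:8]`

Start with what is on the page. S6 carries two groups: a methyl group and a methylene that leads into a furan ring. That ring has five atoms, one of them oxygen. C9 is the methylene of an ethyl group, so it bears a methyl group and Br8. The step as drawn is `C[S:6]Cc1ccoc1.C[CH2:9][Br:8]>>C[S@@+:6](Cc1ccoc1)[CH2:9]C.[Br-:8]`. On the right, S6 holds three carbon groups and a positive charge, and Br8 stands alone as bromide. S6-C9 forms and C9-Br8 breaks. The step drawn here, read from left to right, is a bimolecular alkylation of a sulfide by an alkyl halide to a sulfonium salt.

How hard should that be? The forecaster pictured sulfur as soft and polarizable, and it reasoned that S6 should attack a soft primary carbon readily enough. The forecaster thought the furanylmethyl group would slightly temper the donor ability of S6. The forecaster judged an unbranched primary carbon with a good leaving group to be an easy target. The forecaster reasoned from these points to a figure for the barrier. For the far end of the step, the forecaster expected a negative reaction energy on the way to a sulfonium ion and free bromide. It reasoned that the lost carbon-bromine bond and the cost of separating charge should eat into the gain from the new carbon-sulfur bond and the solvation of the ions.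

To put figures on all this, the level is ωB97M-V/def2-TZVP//B3LYP-D3(BJ)/ma-def2-SVP (with p functions on hydrogen) in a conductor-like polarizable continuum model of acetonitrile and the energies are given in electronic energy, unless something else is named; a barrier is counted from the separated molecules; the geometries were optimised in that medium too. The calculation finds a barrier of 18.3 kcal/mol in electronic energy above the separated molecules at ωB97M-V/def2-TZVP//B3LYP-D3(BJ)/ma-def2-SVP (with p functions on hydrogen) in a conductor-like polarizable continuum model of acetonitrile. The blind forecast of 22.0 kcal/mol for the barrier in electronic energy above the separated molecules at ωB97M-V/def2-TZVP//B3LYP-D3(BJ)/ma-def2-SVP (with p functions on hydrogen) in a conductor-like polarizable continuum model of acetonitrile came out 3.7 kcal/mol too high.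

That same saddle point carries several other numbers, one for each kind of energy a chemist can quote. Zero-point energy comes next, with a barrier of 18.5 kcal/mol in electronic energy with zero-point energy above the separated molecules at ωB97M-V/def2-TZVP//B3LYP-D3(BJ)/ma-def2-SVP (with p functions on hydrogen) in a conductor-like polarizable continuum model of acetonitrile. Enthalpy then gives a barrier of 18.7 kcal/mol in enthalpy above the separated molecules at ωB97M-V/def2-TZVP//B3LYP-D3(BJ)/ma-def2-SVP (with p functions on hydrogen) in a conductor-like polarizable continuum model of acetonitrile. Free energy brings a barrier of 29.4 kcal/mol in free energy (harmonic, 1 atm) above the separated molecules at ωB97M-V/def2-TZVP//B3LYP-D3(BJ)/ma-def2-SVP (with p functions on hydrogen) in a conductor-like polarizable continuum model of acetonitrile. Going from electronic energy to free energy (harmonic, 1 atm) at B3LYP-D3(BJ)/ma-def2-SVP (with p functions on hydrogen) in a conductor-like polarizable continuum model of acetonitrile raises the barrier, counted from the separated molecules, by 11.1 kcal/mol.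

The treatment of low modes after Grimme gives each vibration an entropy between that of a harmonic oscillator and that of a free rotor, the closer to the rotor the softer the vibration, while zero-point energy and enthalpy stay harmonic. With that treatment the saddle point stands at a barrier of 30.6 kcal/mol in free energy (low modes after Grimme, 1 atm) above the separated molecules at ωB97M-V/def2-TZVP//B3LYP-D3(BJ)/ma-def2-SVP (with p functions on hydrogen) in a conductor-like polarizable continuum model of acetonitrile. Changing the standard state gives a barrier of 27.5 kcal/mol in free energy (harmonic, 1 M) above the separated molecules at ωB97M-V/def2-TZVP//B3LYP-D3(BJ)/ma-def2-SVP (with p functions on hydrogen) in a conductor-like polarizable continuum model of acetonitrile. For the low-mode treatment, the same change gives a barrier of 28.7 kcal/mol in free energy (low modes after Grimme, 1 M) above the separated molecules at ωB97M-V/def2-TZVP//B3LYP-D3(BJ)/ma-def2-SVP (with p functions on hydrogen) in a conductor-like polarizable continuum model of acetonitrile.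

Now to where the step leads. The path ends with a reaction energy of -9.1 kcal/mol in electronic energy between the minima at the two ends of the path at ωB97M-V/def2-TZVP//B3LYP-D3(BJ)/ma-def2-SVP (with p functions on hydrogen) in a conductor-like polarizable continuum model of acetonitrile. The geometry method shows a reaction energy of -9.6 kcal/mol in electronic energy between the minima at the two ends of the path at B3LYP-D3(BJ)/ma-def2-SVP (with p functions on hydrogen) in a conductor-like polarizable continuum model of acetonitrile. The step also carries a reaction energy of -7.1 kcal/mol in electronic energy between the separate, relaxed molecules of the two sides at ωB97M-V/def2-TZVP//B3LYP-D3(BJ)/ma-def2-SVP (with p functions on hydrogen) in a conductor-like polarizable continuum model of acetonitrile. The blind forecast of -8.0 kcal/mol for the reaction energy in electronic energy between the separate, relaxed molecules of the two sides at ωB97M-V/def2-TZVP//B3LYP-D3(BJ)/ma-def2-SVP (with p functions on hydrogen) in a conductor-like polarizable continuum model of acetonitrile came out 0.9 kcal/mol too low, which counts as a hit.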